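`[CH2:4]=[N+:5]=[N-:2].C[C:9]([N+](=O)[O-])=[CH2:6]>>C[C@@:9]1([N+](=O)[O-])[N:2]=[N:5][CH2:4][CH2:6]1`

`[CH2:4]=[N+:5]=[N-:2].C[C:9](C=O)=[CH2:6]>>C[C@@:9]1(C=O)[N:2]=[N:5][CH2:4][CH2:6]1`

Read from left to right, both reactions drawn here are of one class: each is a 1,3-dipolar cycloaddition of a diazo compound to an alkene.

The nitro member and the formyl member start from the same diazo partner, diazomethane, in which the methylene carbon C4 is joined to the central nitrogen N5, and N5 to the terminal nitrogen N2. In both, the other molecule is an alkene with a double bond between its methylene end C6 and C9, and C9 also carries a methyl group. Two bonds form in each reaction: C4-C6 and N2-C9. No bond breaks as drawn; C4-N5 drops to a single bond, and C6-C9 drops to a single bond. The one group that is changed stands on C9: a nitro group in the nitro member, a formyl group in the formyl member. It is attached directly to an atom that gains a new bond, and it takes no part in the drawn bond changes. Each product is a five-membered ring of C9, N2, N5, C4 and C6, with a double bond between N2 and N5; C9 bears the methyl group and the changed group.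

The level and the medium stay the same throughout: B3LYP-D3(BJ)/def2-SVP, in the gas phase; both members' barriers are counted from the separated molecules; each structure is optimised at B3LYP-D3(BJ)/def2-SVP, and the harmonic frequencies are computed on it at the same level; two barriers that lie 1.0 kcal/mol or less apart count as too close to call; the zero-point-corrected energy is the electronic energy plus the zero-point energy of the harmonic vibrations. In electronic energy the barrier is 5.6 kcal/mol for the nitro member and 8.1 kcal/mol for the formyl member; the nitro member's is the lower by 2.5 kcal/mol. The nitro member comes to a barrier of 7.7 kcal/mol in the zero-point-corrected energy, the formyl member to one of 10.0 kcal/mol; between the two lies a gap of 2.3 kcal/mol, the nitro member being the lower. With the change of the kind of energy the nitro member's barrier moves by +2.1 kcal/mol and the formyl member's by +1.9 kcal/mol; taken as the formyl member's barrier less the nitro member's, the gap is +2.5 kcal/mol in electronic energy and +2.3 kcal/mol in the zero-point-corrected energy, a move of 0.2 kcal/mol. Over 122 counted pairs, made of 139 reactions of this class, a barrier's move has a median size of 1.9 kcal/mol, a gap's move one of 0.2 kcal/mol, and eight of ten gaps move by no more than 0.3 kcal/mol; the order that is called in electronic energy, in 102 pairs, stands in the zero-point-corrected energy in 102, is turned round in none and is too close to call in none; this pair is one of those counted. As for a further pair of this class, take the gap in electronic energy as the estimate of the gap in the zero-point-corrected energy, usually to within 0.3 kcal/mol; a barrier by itself moves by 1.9 kcal/mol in the median, at least twice as far as a gap (0.2 kcal/mol); what is counted is how the change of the kind of energy carries through a pair, not the error of the harmonic treatment. This pair's gap moves by 0.2 kcal/mol, within the 0.3 kcal/mol that eight of ten keep; the nitro member has the lower barrier in electronic energy and in the zero-point-corrected energy alike: the order holds.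

How often such an estimate holds was counted on some computed cases of the class; for further cases it may hold less often.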